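`C[c:5]1[n:3][n:1][n:9](-c2cccc(OC(F)(F)F)c2)[n:7]1`

A methyl group sits on C5, the one carbon atom of the ring, and a phenyl ring sits on N9; that phenyl ring carries a trifluoromethoxy group in the meta position relative to the ring nitrogen that bears it. The step is drawn as `C[c:5]1[n:3][n:1][n:9](-c2cccc(OC(F)(F)F)c2)[n:7]1>>C[C:5]#[N+:7][N-:9]c1cccc(OC(F)(F)F)c1.[N:3]#[N:1]`. As drawn, from left to right, this step is a loss of dinitrogen from a 2,5-disubstituted tetrazole to a nitrile imine.

The reactant is one molecule whose central ring has five members: one carbon and four nitrogens. Going round that ring from the carbon, the atoms run C5, N3, N1, N9, N7, and N7 is bonded back to C5. C5 therefore stands between N3 and N7, and N9 stands between N1 and N7. Of the four nitrogens, N9 alone bears a substituent; N1, N3 and N7 carry none. N1 and N3 are neighbours in the ring, and they are the pair that leaves. Two bonds break, C5-N3 and N9-N1, and these are the two ring bonds that tie that pair to the remaining atoms. With both gone, the ring is open and one molecule has become two. N1 and N3 depart as `[N:3]#[N:1]`, in which N1-N3 is drawn as a triple bond. The other product, `C[C:5]#[N+:7][N-:9]c1cccc(OC(F)(F)F)c1`, is an open chain in which C5-N7 is drawn as a triple bond. In that chain, N7 bears a formal positive charge and N9 a formal negative charge. C5 keeps its methyl group and N9 keeps its substituted phenyl ring. The trifluoromethoxy group lies outside all the bonds that change.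

Electronic energies in the gas phase, barriers from the minimum at the reactant end of the path; both levels on geometries from B3LYP-D3(BJ)/def2-SVP. Between B3LYP-D3(BJ)/def2-SVP and ωB97M-V/def2-TZVP this step's barrier moves by +7.4 kcal/mol: from 38.1 kcal/mol to 45.5 kcal/mol. The class's own record, 40 steps computed alike: a median move of +7.5 kcal/mol, eight of ten from +7.2 kcal/mol to +7.8 kcal/mol: this step lies inside that span. Add the class's median to a barrier at B3LYP-D3(BJ)/def2-SVP: in eight of ten or more of these steps the sum lay within 0.3 kcal/mol of the barrier at ωB97M-V/def2-TZVP; on a next step of the class allow for as much. This step's own sum, 45.6 kcal/mol, misses its barrier at ωB97M-V/def2-TZVP by 0.1 kcal/mol: within the allowance.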